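The reactant `C=[C:3]([C:9](=O)O)/[C:4](N)=[CH:8]/N` can be read atom by atom. C3 carries a terminal methylene group and the carboxyl carbon C9, and it is joined to C4. C4 bears an amino group and is doubly bonded to C8, which carries a second amino group and one hydrogen. In the product `C=[C:3]=[C:4](N)[CH:8](N)[C:9](=O)O` the carboxyl group stands on C8. Four bonds are involved. C9-C8 forms and C9-C3 breaks. C4-C3 rises to a double bond, and C4-C8 drops to a single bond. C3 thus becomes the middle carbon of a cumulated pair of double bonds, and the reacting atoms C3, C4, C8 and C9 form a ring of four atoms at the transition state.

From the structures alone, a forecaster expected a costly migration of the carboxyl carbon across the three-carbon unit. The forecaster reasoned that such a thermal shift through a single saddle point is intrinsically difficult, and that the two amino groups and the carbonyl group would soften the cost but could not remove it. The barrier was therefore expected to be high. The forecaster judged the product to be the poorer in conjugation and the step unfavourable in energy, and it reasoned that the transition state should then lie late. The forecaster thought that the rupture at C3 was the electronically hard part and that the carbonyl group would help it along, so that the breaking should run before the making. The forecaster saw no ground for a hidden intermediate or a plateau and expected a single stage.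

Two conventions are needed to follow the path: the bond orders are of Wiberg's kind, in the IAO basis, and barriers are counted from the minimum at the reactant end of the path; unless something else is named they are given in electronic energy, in the gas phase, at B3LYP-D3(BJ)/def2-SVP.

The place to look at the reactant end of the path is the carboxyl carbon and its two partners, C3 and C8. There, 1% into the stretch of the path in which the bonds change, the electronic energy at B3LYP-D3(BJ)/def2-SVP in the gas phase stands at 27.7 kcal/mol above the minimum at the reactant end of the path; C9-C8 is 2.44 Å long (bond order 0.05), C9-C3 is 1.51 Å long (0.94).

What stands at the top of the profile? The path's own level yields a 64.1 kcal/mol barrier in electronic energy above the minimum at the reactant end of the path at B3LYP-D3(BJ)/def2-SVP in the gas phase, and a single-point refinement on the same geometry gives a 60.8 kcal/mol barrier in electronic energy above the minimum at the reactant end of the path at ωB97M-V/def2-TZVP//B3LYP-D3(BJ)/def2-SVP in the gas phase. Regarding the height, the blind forecast of 45.0 kcal/mol for the barrier in electronic energy above the minimum at the reactant end of the path at B3LYP-D3(BJ)/def2-SVP in the gas phase came out 19.1 kcal/mol too low. The location of this point along the bond changes is a separate matter: the transition state comes at 62% of the stretch of the path in which the bonds change. The blind forecast that the transition state would be late does not hold: judged by how far the bond changes have come, the transition state is central.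

How are the two bonds at C9 ordered? C9-C8 reaches half of its change at 48% of the stretch of the path in which the bonds change, whereas C9-C3 reaches half of its change at 72% of that stretch. On the sequence: the blind forecast that C9-C3 would change before C9-C8 along the path does not hold: along the path C9-C8 changes before C9-C3.

As to the form of the profile, the forecast that the path would run in one stage holds: the path has a single stage.

It remains to inspect the same two contacts of C9 at the product end, where the carboxyl group stands on its new carbon: 98% into the stretch of the path in which the bonds change, the electronic energy at B3LYP-D3(BJ)/def2-SVP in the gas phase stands at 39.3 kcal/mol above the minimum at the reactant end of the path; C9-C8 is 1.54 Å long (bond order 0.91), C9-C3 is 2.26 Å long (0.09).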